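Bonds to sort out in `C[N+:8](C)([C@H:5](CC#N)[CH3:9])[O-:6]>>N#CC[CH:5]=[CH2:9].C[N:8](C)[OH:6]`: H9-O6 has to be made, H9-C9 and C5-N8 have to be broken, and C9-C5 rises to a double bond. The step drawn here, read from left to right, is a Cope elimination.

The reactant `[CH3:9][C@@H:5](CC#N)[N+:8](C)(C)[O-:6]` is one neutral molecule, a tertiary amine oxide with formal charges on two neighbouring atoms: plus on N8, minus on O6. N8 bears two methyl groups, O6 and C5. C5 is the stereocentre as drawn, and it bears one hydrogen, a cyanomethyl group, the methyl carbon C9 and N8. C9 carries three hydrogens, and H9 is one of them. O6 has no hydrogen in the reactant and is bonded to N8 alone. Reading along the labels gives a chain of the reacting atoms: H9 on C9, C9 on C5, C5 on N8, N8 on O6. The cyano group stands outside the list of changing bonds, and one methylene carbon separates it from C5. The two methyl groups on N8 also stay where they are.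

Two molecules come out of the one reactant. In `[CH2:9]=[CH:5]CC#N` the new feature is the C9-C5 double bond: C5 now bears one hydrogen and the cyanomethyl group, and C9 is a terminal methylene end. In `C[N:8](C)[OH:6]` the new feature is the H9-O6 bond: O6 is now a hydroxyl oxygen, and N8 is a neutral nitrogen with three bonds.

On geometries from B3LYP-D3(BJ)/def2-SVP throughout: electronic energies in the gas phase, with barriers from the reactant at its lowest located minimum.

28.3 kcal/mol at M06-2X/def2-TZVP, 27.9 kcal/mol at ωB97M-V/def2-TZVP: this step's barrier moves by -0.4 kcal/mol between the two.

Its class, 58 steps computed alike, has a median of -0.7 kcal/mol for that change, with eight of ten from -1.0 kcal/mol to 0.0 kcal/mol: this step lies inside that span.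

Add the class's median to a barrier at M06-2X/def2-TZVP: in eight of ten or more of these steps the sum lay within 0.7 kcal/mol of the barrier at ωB97M-V/def2-TZVP; on a next step of the class allow for as much.

Tried on this step: 27.6 kcal/mol expected, 27.9 kcal/mol found at ωB97M-V/def2-TZVP: off by 0.3 kcal/mol, inside the allowance.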